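The bond to be made in `COC[C:3]([C-:1](C(F)(F)F)[N+:7](C)=[CH2:5])=[O:2]>>COC[C:3]1=[C:1](C(F)(F)F)[N:7](C)[CH2:5][O:2]1` is C5-O2, a new bond from the methylene carbon of the reactant to its carbonyl oxygen. Alongside it, N7-C5 drops to a single bond, C3-O2 drops to a single bond, and C1-C3 rises to a double bond. As drawn, from left to right, this step is a ring closure of an acyl azomethine ylide to a 4-oxazoline. The molecule on the left, `[CH2:5]=[N+:7](C)[C-:1]([C:3](=[O:2])COC)C(F)(F)F`, is an open chain that is neutral overall and carries two formal charges on adjacent atoms, the negative one on C1 and the positive one on N7. C3 is its carbonyl carbon and O2 the carbonyl oxygen, with C3 joined directly to the carbanionic C1. The molecule on the right, `COC[C:3]1=[C:1](C(F)(F)F)[N:7](C)[CH2:5][O:2]1`, carries no formal charge. It is a five-membered ring with one oxygen and one nitrogen as ring members. Within it C5 is a saturated carbon joined to both N7 and O2. At the reacting atoms, the trifluoromethyl group sits on C1, a methyl group on N7 and a methoxymethyl group on C3, while C5 bears two hydrogens. In this class one molecule becomes another; everything here is at B3LYP-D3(BJ)/def2-SVP in the gas phase, the geometries and harmonic frequencies too; a reaction energy here is the product side's energy less the reactant side's, taken between the reactant and the product, each at its lowest located minimum. A correction of +1.1 kcal/mol leads from this step's reaction energy of -9.4 kcal/mol in electronic energy to -8.3 kcal/mol with zero-point energy. Zero-point energy is what vibrations hold even at absolute zero, and the correction is its change from the reactant side to the product side; the number of molecules stays the same, so no free motion is traded for vibration: the correction comes from vibrations that have grown stiffer or softer. Across all classes, over 17,607 computed steps in which one molecule becomes another (none larger than 26 non-hydrogen atoms), the corrections centre on a median of 0.0 kcal/mol, with four in five between -0.9 kcal/mol and +1.9 kcal/mol; so the rule by the count of molecules reads, for a step of no known class: its electronic reaction energy unchanged, with 1.9 kcal/mol as the margin. Within the class, over 55 counted steps, the correction has its median at +1.1 kcal/mol; +0.9 kcal/mol to +1.3 kcal/mol holds four of five; the step told here stands inside that range. Knowing the class sharpens the estimate: add 1.1 kcal/mol to the electronic reaction energy of a further step to reach the one with zero-point energy, margin 0.2 kcal/mol, and at least four in five of the counted corrections lie that near the median; both margins are on the correction between the two kinds of energy, neither on the level's own error. This step by the count of molecules: -9.4 kcal/mol unchanged, against -8.3 kcal/mol from the calculation, a gap of 1.1 kcal/mol, inside the count's margin of 1.9 kcal/mol. With the class's median, -9.4 kcal/mol plus 1.1 kcal/mol, the estimate for this step, -8.3 kcal/mol, meets the computed value to the tenth; on this step the class's rule is the closer of the two.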